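Start with the groups at the reacting atoms, all of which you can read off the drawing: `C[S:9][O:8][C@H:1](c1cccnc1)[C:5]#[CH:6]>>C[S@:9]([CH:6]=[C:5]=[CH:1]c1cccnc1)=[O:8]`. The step drawn here, read from left to right, is a [2,3]-sigmatropic rearrangement of a propargylic sulfenate to an allenyl sulfoxide. What do you see on the left? C1 carries one hydrogen, a pyridine ring, O8 and the alkyne carbon C5, and the drawing marks it as a stereocentre. O8 links C1 to S9, and S9 bears a methyl group as its other partner. At the other end of the triple bond stands C6, a terminal carbon with one hydrogen. And on the right? You have a sulfoxide whose sulfur S9 bears the methyl group, a double bond to O8 and the allene end C6, and the drawing marks S9 as a stereocentre. The allene runs C6, C5, C1: C5, in the middle, holds no hydrogen, while C6 and C1 hold one each. C1 also bears the pyridine ring, whose nitrogen stands one carbon away from the point of attachment. Which bond is new? C6-S9 forms. Which is gone? C1-O8 breaks. What of the bonds between? C5-C1 rises to a double bond, O8-S9 rises to a double bond, and C6-C5 is triple on the left and double on the right. The geometries come from B3LYP-D3(BJ)/def2-SVP and stay the same at both levels; electronic energies in the gas phase are used throughout; reaction energies are differences between the reactant and the product, each at its lowest located minimum. For this step the calculation gives a reaction energy of 0.5 kcal/mol at B3LYP-D3(BJ)/def2-SVP and of -6.3 kcal/mol at ωB97M-V/def2-TZVP; the shift is -6.8 kcal/mol; so the reaction energy changes sign with the level. Over 89 counted steps of this class, the median shift is -7.8 kcal/mol, with eight of ten between -9.2 kcal/mol and -6.7 kcal/mol; this step, one of those counted, lies inside that span. On a further step of the class, the estimate of the reaction energy at ωB97M-V/def2-TZVP is the value at B3LYP-D3(BJ)/def2-SVP less 7.8 kcal/mol, usually to within 1.4 kcal/mol, as far as that span reaches from the median; such a margin covers the move from one level to the other and says nothing of the error left at the second. Worked on this step, 0.5 kcal/mol less 7.8 kcal/mol makes -7.3 kcal/mol; the value computed at ωB97M-V/def2-TZVP is -6.3 kcal/mol; the difference, 1.0 kcal/mol, is inside the margin.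

How often such an estimate holds was counted on some computed cases of the class; for further cases it may hold less often.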